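Groups at the reacting atoms, read off `CC[C:3](C)=[N+:6]=[N-:2].c1csc([C:8]#[CH:9])c1>>CC[C@@:3]1(C)[N:6]=[N:2][CH:9]=[C:8]1c1cccs1`: C3 of the diazo compound carries a methyl and an ethyl group, and C8 of the alkyne carries a thienyl ring, attached through the ring carbon next to sulfur, while C9 is the terminal alkyne carbon and carries a hydrogen. As drawn, from left to right, this step is a 1,3-dipolar cycloaddition of a diazo compound to an alkyne.

Now the partners, one at a time. The diazo compound is a chain of three atoms, C3, N6 and N2, joined by two double bonds as drawn. N6 bears the formal plus charge and N2, the end of the chain, bears the formal minus charge. C3 has no hydrogen on it. The alkyne is a thiophene with an ethynyl group on it, and its triple bond is C8-C9. None of the thiophene atoms is labelled, and none of its bonds changes as drawn.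

Two bonds form: C3-C8 and N2-C9. Each end of the diazo chain takes one alkyne carbon, and the drawing fixes the pairing: the carbon with the two alkyl groups meets the carbon with the thienyl ring, and the end nitrogen meets the carbon with the hydrogen. C3-N6 drops to a single bond. C8-C9 is a double bond in the product. N6-N2 is drawn double on both sides of the arrow. At the saddle point the reacting atoms C3, N6, N2, C9 and C8 form a ring of five atoms.

New in the product is the ring closed by those two bonds. C3 now has four single bonds, with methyl and ethyl still on it, and is drawn as a stereocentre; C8 keeps the thienyl ring, C9 keeps its hydrogen, and N6 and N2 carry no formal charge.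

The geometries come from B3LYP-D3(BJ)/def2-SVP; the barriers, electronic energies in the gas phase, count from the separated molecules. This step's barrier reads 17.8 kcal/mol at B3LYP/def2-SVP and 7.1 kcal/mol at B3LYP-D3(BJ)/def2-SVP, a move by -10.7 kcal/mol. In its class, 226 steps computed alike, the same change comes to -7.9 kcal/mol in the median and to between -9.7 kcal/mol and -6.2 kcal/mol in eight of ten: this step lies under the lower end of that span. For a next step of this class computed alike: add the class's median to the barrier at B3LYP/def2-SVP and allow for 1.8 kcal/mol: so near the sum came to the barrier at B3LYP-D3(BJ)/def2-SVP in eight of ten or more of these steps. Tried on this step: 9.9 kcal/mol expected, 7.1 kcal/mol found at B3LYP-D3(BJ)/def2-SVP: off by 2.8 kcal/mol, outside the allowance.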